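At the reactant end of the path I have two partners, each with all its bonds as drawn. One is the azide `C=C[N:9]=[N+:5]=[N-:6]`: N9 carries the vinyl group, N5 is the middle nitrogen with the formal plus charge, and N6 is the end nitrogen with the formal minus charge. The other is the alkene `CCC(=O)[C:7](C)=[CH2:3]`: C3 is a methylene end, and C7, the other carbon of the double bond, carries a methyl group and the carbonyl group of an ethyl ketone. No bond joins the two partners yet.

The whole step as drawn is `C=C[N:9]=[N+:5]=[N-:6].CCC(=O)[C:7](C)=[CH2:3]>>C=C[N:9]1[N:5]=[N:6][CH2:3][C@@:7]1(C)C(=O)CC`.

The step drawn here, read from left to right, is a 1,3-dipolar cycloaddition of an azide to an alkene.

Reading the two sides against each other, two bonds form: N9-C7 and N6-C3. N9-N5 drops to a single bond. C7-C3 drops to a single bond. The new ring holds five atoms, N9, N5, N6, C3 and C7. The methyl group and the ketone carbonyl stay on C7, outside the ring, and the vinyl group stays on N9. C7 then has four different groups on it. That is as far as the drawing takes me; the rest is for the calculation.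

Some housekeeping for the numbers: here the level is B3LYP-D3(BJ)/def2-SVP in the gas phase, energies are told in electronic energy and a barrier is measured from the complex of the two partners, save where something else is named. For the bonds, the bond orders are of Wiberg's kind, in the IAO basis.

Where on the path does the transition state sit? 43% of the stretch of the path in which the bonds change lies before the transition state. How far have the two forming bonds got at that point? The two forming bonds have made 35% of their change in bond order at the transition state, on average: by that measure (under 40% early, over 60% late) it is early; where it lies on the way, in per cent of the stretch, is another measure. The pairs to look at are N9 with C7 and N6 with C3. 43% of the way along the stretch of the path in which the bonds change, the electronic energy at B3LYP-D3(BJ)/def2-SVP in the gas phase lies 17.9 kcal/mol above the complex of the two partners; N9-C7 measures 2.20 Å (bond order 0.27), N6-C3 measures 2.05 Å (0.42).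

How high is the climb to that transition state? The calculation gives a 17.9 kcal/mol barrier in electronic energy above the complex of the two partners at B3LYP-D3(BJ)/def2-SVP in the gas phase. Beside it stands a 23.0 kcal/mol barrier in electronic energy above the complex of the two partners at ωB97M-V/def2-TZVP//B3LYP-D3(BJ)/def2-SVP in the gas phase.

Then comes the stretch beyond the transition state, with the same pairs to watch, N9 with C7 and N6 with C3. 97% of the way along the stretch of the path in which the bonds change, the electronic energy at B3LYP-D3(BJ)/def2-SVP in the gas phase lies 10.1 kcal/mol below the complex of the two partners; N9-C7 measures 1.64 Å (bond order 0.83), N6-C3 measures 1.50 Å (0.97). At 97% of that stretch the path is not yet at its end: the energy there lies 8.1 kcal/mol above the minimum at the product end of the path. For the whole step the calculation finds a reaction energy that comes to -18.2 kcal/mol in electronic energy between the minima at the two ends of the path at B3LYP-D3(BJ)/def2-SVP in the gas phase.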